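`CC(=O)[N-:6]/[N+:4](C)=[N:5]/C.C1CC1[CH:9]=[CH2:3]`

What has to happen to N5-C9, N6-C3, N5-N4 and C9-C3 in `CC(=O)[N-:6]/[N+:4](C)=[N:5]/C.C1CC1[CH:9]=[CH2:3]>>CC(=O)[N:6]1[N:4](C)[N:5](C)[C@@H:9](C2CC2)[CH2:3]1`?

The step drawn here, read from left to right, is a 1,3-dipolar cycloaddition of an azimine to an alkene.

Let us take the two molecules in turn. The azimine `C/[N:5]=[N+:4](\C)[N-:6]C(C)=O` is a chain of three nitrogen atoms: N6, N4 and N5. N6 carries an acetyl group and the formal negative charge. N4, the middle atom, carries a methyl group and the formal positive charge, and it is double-bonded to N5, which carries the other methyl group. The alkene `[CH2:3]=[CH:9]C1CC1` has its double bond between C9 and C3: C9 bears one hydrogen and a cyclopropyl group, and C3 is the methylene end. Two bonds form: N5-C9 joins the chain to the substituted alkene carbon, and N6-C3 joins the acetyl-bearing end of the chain to the methylene end. N5-N4 drops to a single bond, and C9-C3 drops to a single bond. The transition state of this step has the endo shape. New in the product `CC(=O)[N:6]1[CH2:3][C@H:9](C2CC2)[N:5](C)[N:4]1C` is a five-membered ring of three nitrogen atoms and two carbon atoms, free of formal charges, in which C9 is a stereocentre bearing the cyclopropyl group and C3 is a ring methylene.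

B3LYP-D3(BJ)/def2-SVP for energies, geometries and harmonic frequencies alike, ideal gases at 298.15 K and 1 atm each; in this class two molecules meet at the saddle point, and barriers count from the separated molecules. A free energy of activation holds more than the electronic barrier: the changes in zero-point energy and thermal enthalpy, and the entropy change times minus the temperature. +15.7 kcal/mol: that is the correction of this step, whose barrier is 7.7 kcal/mol in electronic energy and 23.4 kcal/mol in free energy. Taken alone the entropy term amounts to +14.8 kcal/mol; joining two freely moving molecules into one unit at the saddle point trades translation and rotation for vibration. Counted over 198 of the class's steps, the correction has a median of +15.4 kcal/mol; the middle four fifths reach from +14.1 kcal/mol to +16.4 kcal/mol; the step told here lies inside that range. With only the electronic barrier of a further step in hand: add 15.4 kcal/mol, keep 1.3 kcal/mol as margin; at least four of five counted steps lay inside. Tried on this step: 7.7 kcal/mol and 15.4 kcal/mol add up to 23.1 kcal/mol; the calculation gives 23.4 kcal/mol: 0.3 kcal/mol off, inside the margin. This step's electronic barrier is better taken from ωB97M-V/def2-TZVP, which on the same geometries gives 15.3 kcal/mol.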